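`c1cncc(C/[C:4](=[O+:1]/[O-:6])[CH2:7]c2cccnc2)c1`

You have two bonds to deal with here, H7-O6 to be made and H7-C7 to be broken, and you can read both off the reaction: `c1cncc(C/[C:4](=[O+:1]/[O-:6])[CH2:7]c2cccnc2)c1>>c1cncc(C/[C:4]([O:1][OH:6])=[CH:7]/c2cccnc2)c1`. As drawn, from left to right, this step is a 1,4-shift of a hydrogen from the syn alkyl group of a carbonyl oxide to its end oxygen. What is the reactant? Look at C4, the carbon at the centre of the drawing: it is double-bonded to O1, O1 carries a formal plus charge, and O1 is singly bonded to O6, which carries a formal minus charge. That unit is the carbonyl oxide. What else sits on C4? Two carbon groups, each a methylene joined to a pyridine ring. C7 is one of those methylene carbons, and H7 is one of its two hydrogens. Each pyridine is a six-membered ring with one ring nitrogen, attached through the ring carbon next but one to that nitrogen. And the product? H7 passes from C7 to O6, and the chain from C4 now reads O1, O6, H7, a hydroperoxide end. C4-O1 drops to a single bond and C7-C4 rises to a double bond. Both formal charges are gone from the oxygens. You now have an alkenyl hydroperoxide, in which C7 is an alkene carbon with one hydrogen and a pyridine ring, and C4 is an alkene carbon bearing O1 and the unlabelled methylene. Every barrier is taken from the reactant at its lowest located minimum; the geometries are those optimised in the gas phase, and a solvent model enters by single-point energies on them; barriers are told in electronic energy, at B3LYP-D3(BJ)/def2-SVP. This step's barrier is 19.7 kcal/mol in the gas phase and 20.6 kcal/mol in a conductor-like polarizable continuum model of toluene, a shift of +0.9 kcal/mol with the change of medium. Taking the 62 counted steps of the class together, a median shift of +1.0 kcal/mol is found, and a span of +0.5 kcal/mol to +1.6 kcal/mol for eight of ten; this step is one of the counted; it lies within that span. Turning to a further step of this class, the barrier in the gas phase plus 1.0 kcal/mol serves as the estimate of the one in the conductor-like model of toluene, in most cases within 0.6 kcal/mol, the farthest that the span runs from its median; no error of a continuum model is in that margin, only the spread of the shift; at 0.6 kcal/mol the margin is over half of the median's 1.0 kcal/mol: the rule says which way the barrier shifts rather than how far. Taking this step as the case, 19.7 kcal/mol plus 1.0 kcal/mol is 20.7 kcal/mol, beside 20.6 kcal/mol computed in the conductor-like model of toluene; the two lie 0.1 kcal/mol apart, inside the margin; with nothing added the gap would be 0.9 kcal/mol.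

How often such an estimate holds was counted on some computed cases of the class; for further cases it may hold less often.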